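A: For the step `[C@]1(c2[nH]c3cccc(C(=O)N)c3n2)([N:8](CC1)C(C)C)C.C=C[CH2:2][Br:4]>>C=C[CH2:2][N@+:8]1(C(C)C)CC[C@]1(C)c1nc2c(C(N)=O)cccc2[nH]1.[Br-:4]`, the forecaster thought of charge first: two neutral partners would become an ammonium cation and a bromide anion.

B: The drawing shows a displacement of halide from an alkyl halide by a tertiary amine. What did the forecaster make of that charge?

A: The forecaster reasoned that this charge separation would cost energy. It expected much of the charge to be developed at the saddle point.

B: What did it count in favour of the step?

A: Bromide should be a good leaving group, and the carbon-bromine bond should be weak. The vinyl group was thought to help, because its pi system should overlap with the orbital on C2.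

B: And what did it count against?

A: The forecaster argued that the isopropyl group on N8 and the fully substituted ring carbon beside it would push the barrier up. It reasoned that the small ring would make the lone pair less nucleophilic.

B: Did anything offset that?

A: The benzimidazole was thought to stabilise the developing dipole, and its acidic ring hydrogen might interact weakly with the departing bromide. The forecaster reasoned that contacts between the reactants would take back some of that gain. The forecaster concluded with one figure for the barrier.

B: What about the two changing bonds?

A: The forecaster pictured a late transition state, so the carbon-bromine bond should be stretched beyond its normal length. It expected N8-C2 to be somewhat longer than for a simple amine because of the groups around N8.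

B: And the calculation?

A: OrbMol v2 (a neural network potential) produced both geometries and energies. Here, gas-phase electronic energy is meant, measured from the complex of the two partners, except where stated.

B: How high is the step?

A: The climb comes out as a barrier of 30.3 kcal/mol. The blind forecast of 19.0 kcal/mol for the barrier ended up 11.3 kcal/mol too low. The path began from a single starting conformer.

B: What shape does the saddle point have?

A: The computed structure shows an angle N8-C2-Br4 of 160° at the saddle point.

B: Now the breaking bond.

A: The calculation shows a C2-Br4 distance of 1.96 Å at the start of the path and C2-Br4 measuring 2.59 Å in the transition structure. The forecast of 2.48 Å for C2-Br4 was 0.11 Å too short.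

B: And the forming bond?

A: The computed structures give N8-C2 at 1.52 Å at the path's product end and N8-C2 measuring 2.01 Å at the saddle. The guess of 2.07 Å for N8-C2 ended up 0.06 Å too long. The potential mimics ωB97M-V in def2-TZVPD.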